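A: Start from the groups in `C[N+:7](C)([O-:8])[CH2:3]/[CH:2]=[CH:1]/C1CCC1>>C[N:7](C)[O:8][C@@H:1](C1CCC1)[CH:2]=[CH2:3]`. N7 carries a formal positive charge and two methyl groups, and O8, with the formal negative charge, is bonded to it. C3 is the methylene end that joins N7 to the alkene. C2 is the inner alkene carbon, and C1, the outer one, bears a hydrogen and a four-membered carbon ring.

B: And the right-hand side?

A: There O8 is bonded to C1, N7 keeps O8 and both methyl groups, and both formal charges are gone. C1 still bears its four-membered ring, and C3 is a terminal alkene carbon.

B: Which bonds have to change to get there?

A: C1-O8 forms and C3-N7 breaks. C1-C2 drops to a single bond, and C2-C3 rises to a double bond.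

B: What do we call the step?

A: As drawn, from left to right, this step is a [2,3]-Meisenheimer rearrangement of an allylic amine oxide.

B: Where do the geometries come from?

A: The saddle point and the minima on both sides were optimised at B3LYP-D3(BJ)/def2-SVP, in gas phase. Every other level here is a single point on those geometries.

B: Then the open questions are numerical. Which way does each other level shift the barrier, and by how much? How high is the barrier at each level? And what becomes of the reaction energy?

A: Take the shifts, then the barriers. Unless something else is named, barriers are counted from the reactant at its lowest located minimum and given in electronic energy, in the gas phase, at B3LYP-D3(BJ)/def2-SVP.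

B: What does M06-2X/6-311+G(d,p) do?

A: In the calculation, going from B3LYP-D3(BJ)/def2-SVP to M06-2X/6-311+G(d,p)//B3LYP-D3(BJ)/def2-SVP, in electronic energy in the gas phase, raises the barrier, counted from the reactant at its lowest located minimum, by 12.8 kcal/mol.

B: And the next basis set under that name, M06-2X/def2-TZVP?

A: Here, going from B3LYP-D3(BJ)/def2-SVP to M06-2X/def2-TZVP//B3LYP-D3(BJ)/def2-SVP, in electronic energy in the gas phase, raises the barrier, counted from the reactant at its lowest located minimum, by 13.3 kcal/mol.

B: Now another name, ωB97M-V/def2-TZVP.

A: The single point on the same structures says that going from B3LYP-D3(BJ)/def2-SVP to ωB97M-V/def2-TZVP//B3LYP-D3(BJ)/def2-SVP, in electronic energy in the gas phase, raises the barrier, counted from the reactant at its lowest located minimum, by 11.3 kcal/mol.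

B: The last one, ωB97X-D/def2-TZVP?

A: For this one, going from B3LYP-D3(BJ)/def2-SVP to ωB97X-D/def2-TZVP//B3LYP-D3(BJ)/def2-SVP, in electronic energy in the gas phase, raises the barrier, counted from the reactant at its lowest located minimum, by 11.1 kcal/mol.

B: With the shifts in hand, what are the barriers themselves, in the same order?

A: In that order, the barrier in electronic energy above the reactant at its lowest located minimum in the gas phase, always with the saddle point and the minima on both sides as optimised at B3LYP-D3(BJ)/def2-SVP, comes to 9.7 kcal/mol at B3LYP-D3(BJ)/def2-SVP, 22.5 kcal/mol at M06-2X/6-311+G(d,p), 23.0 kcal/mol at M06-2X/def2-TZVP, 21.0 kcal/mol at ωB97M-V/def2-TZVP and 20.8 kcal/mol at ωB97X-D/def2-TZVP.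

B: Last, the reaction energies, from the amine oxide on the left to the product on the right. Where does the optimising level place the step?

A: The calculation places it at a -17.4 kcal/mol reaction energy at B3LYP-D3(BJ)/def2-SVP in the gas phase, in electronic energy, between the reactant and the product, each at its lowest located minimum.

B: And M06-2X/6-311+G(d,p) and M06-2X/def2-TZVP?

A: Those two single points give a -12.2 kcal/mol reaction energy at M06-2X/6-311+G(d,p)//B3LYP-D3(BJ)/def2-SVP in the gas phase, in electronic energy, between the reactant and the product, each at its lowest located minimum and a -12.0 kcal/mol reaction energy at M06-2X/def2-TZVP//B3LYP-D3(BJ)/def2-SVP in the gas phase, in electronic energy, between the reactant and the product, each at its lowest located minimum.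

B: And the remaining two?

A: The remaining pair gives a -13.4 kcal/mol reaction energy at ωB97M-V/def2-TZVP//B3LYP-D3(BJ)/def2-SVP in the gas phase, in electronic energy, between the reactant and the product, each at its lowest located minimum and a -12.0 kcal/mol reaction energy at ωB97X-D/def2-TZVP//B3LYP-D3(BJ)/def2-SVP in the gas phase, in electronic energy, between the reactant and the product, each at its lowest located minimum.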